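The question: what barrier does the step `[CH:7]#[N+:9][NH-:1].C/[CH:2]=[CH:5]/OC(F)(F)F>>C[C@@H:2]1[NH:1][N:9]=[CH:7][C@H:5]1OC(F)(F)F` have, and how far does that number differ from level to level?

At the saddle point the reacting atoms form a ring of five atoms: C7, N9, N1, C2 and C5. Three of them come from `[CH:7]#[N+:9][NH-:1]`, a chain in which C7 carries one hydrogen and a triple bond to N9. N9 bears a formal positive charge and is joined to N1, which bears one hydrogen and a formal negative charge. The other two come from `C/[CH:2]=[CH:5]/OC(F)(F)F`, whose double bond joins C2, the carbon with the methyl group, to C5, the carbon with the trifluoromethoxy group. As drawn, from left to right, this step is a 1,3-dipolar cycloaddition of a nitrile imine to an alkene.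

Two new bonds form: C7-C5 closes one side of the ring and N1-C2 closes the other. C5-C2 drops to a single bond, and C7-N9 drops to a double bond. The drawn charges are gone in the product, `C[C@@H:2]1[NH:1][N:9]=[CH:7][C@H:5]1OC(F)(F)F`, a five-membered ring with the methyl group on C2 and the trifluoromethoxy group on C5.

The saddle point and the minima on both sides were optimised at B3LYP-D3(BJ)/def2-SVP, and every other level is a single point on those geometries. How high is the barrier at the level that found the structures? What does each single point give? How far does each value stand from the first one?

Here the level is B3LYP-D3(BJ)/def2-SVP in the gas phase, energies are told in electronic energy and a barrier is measured from the separated molecules, save where something else is named. The optimised saddle point carries a 6.9 kcal/mol barrier at B3LYP-D3(BJ)/def2-SVP in the gas phase, in electronic energy, above the separated molecules. The first single point yields a 6.5 kcal/mol barrier at PBE0-D3(BJ)/def2-SVP//B3LYP-D3(BJ)/def2-SVP in the gas phase, in electronic energy, above the separated molecules. The second gives a 9.8 kcal/mol barrier at ωB97X-D/def2-SVP//B3LYP-D3(BJ)/def2-SVP in the gas phase, in electronic energy, above the separated molecules. Next comes a 13.3 kcal/mol barrier at ωB97X-D/def2-TZVP//B3LYP-D3(BJ)/def2-SVP in the gas phase, in electronic energy, above the separated molecules. The last single point returns an 11.6 kcal/mol barrier at M06-2X/def2-TZVP//B3LYP-D3(BJ)/def2-SVP in the gas phase, in electronic energy, above the separated molecules.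

What does each level give for the whole step, from the two separate molecules to the ring? The optimised structures carry a -62.9 kcal/mol reaction energy at B3LYP-D3(BJ)/def2-SVP in the gas phase, in electronic energy, between the separate, relaxed molecules of the two sides. The first single point yields a -71.3 kcal/mol reaction energy at PBE0-D3(BJ)/def2-SVP//B3LYP-D3(BJ)/def2-SVP in the gas phase, in electronic energy, between the separate, relaxed molecules of the two sides. The second gives a -71.1 kcal/mol reaction energy at ωB97X-D/def2-SVP//B3LYP-D3(BJ)/def2-SVP in the gas phase, in electronic energy, between the separate, relaxed molecules of the two sides. Next comes a -64.8 kcal/mol reaction energy at ωB97X-D/def2-TZVP//B3LYP-D3(BJ)/def2-SVP in the gas phase, in electronic energy, between the separate, relaxed molecules of the two sides. The last single point returns a -63.8 kcal/mol reaction energy at M06-2X/def2-TZVP//B3LYP-D3(BJ)/def2-SVP in the gas phase, in electronic energy, between the separate, relaxed molecules of the two sides.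

Now the shifts of the barrier, taken in the same order of levels. For the first single point, going from B3LYP-D3(BJ)/def2-SVP to PBE0-D3(BJ)/def2-SVP//B3LYP-D3(BJ)/def2-SVP, in electronic energy in the gas phase, moves the barrier, counted from the separated molecules, by 0.4 kcal/mol: the two values count as about the same. For the second, going from B3LYP-D3(BJ)/def2-SVP to ωB97X-D/def2-SVP//B3LYP-D3(BJ)/def2-SVP, in electronic energy in the gas phase, raises the barrier, counted from the separated molecules, by 2.9 kcal/mol. For the third, going from B3LYP-D3(BJ)/def2-SVP to ωB97X-D/def2-TZVP//B3LYP-D3(BJ)/def2-SVP, in electronic energy in the gas phase, raises the barrier, counted from the separated molecules, by 6.4 kcal/mol. For the last, going from B3LYP-D3(BJ)/def2-SVP to M06-2X/def2-TZVP//B3LYP-D3(BJ)/def2-SVP, in electronic energy in the gas phase, raises the barrier, counted from the separated molecules, by 4.7 kcal/mol.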